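The groups around the reacting atoms can be read off the reaction as drawn: `C/[N+:2]([O-:7])=[CH:4]/c1cccc(Cl)c1.C[C:6]#[CH:8]>>C[N:2]1[O:7][C:6](C)=[CH:8][C@H:4]1c1cccc(Cl)c1`. As drawn, from left to right, this step is a 1,3-dipolar cycloaddition of a nitrone to an alkyne. The left-hand molecule, the nitrone, carries its formal positive charge on N2 and its formal negative charge on O7. N2 bears a methyl group besides O7 and is joined by a double bond to C4. C4 bears one hydrogen and a phenyl ring with a chlorine at the meta position, and that ring and the methyl group on N2 are drawn on opposite sides of the C4-N2 double bond. The partner is propyne, a three-carbon alkyne: C6 bears a methyl group, C8 bears a hydrogen, and the two are joined by the triple bond. Its two ends differ, and the drawn product shows which end goes where. The terminal carbon C8 meets the aryl-bearing carbon C4, and C4-C8 forms; the methyl-bearing carbon C6 meets the oxygen O7, and O7-C6 forms. C4-N2 drops to a single bond, and C8-C6 drops from a triple to a double bond. At the saddle point the reacting atoms form a ring of five atoms. The product is neutral and holds a new five-membered ring of one nitrogen, one oxygen and three carbons, with its one double bond between C6 and C8; C4, now a stereocentre drawn with a defined configuration, bears its hydrogen and the aryl group. On geometries from B3LYP-D3(BJ)/def2-SVP throughout: electronic energies in the gas phase, with barriers from the separated molecules. +4.6 kcal/mol: by so much this step's barrier moves from B3LYP-D3(BJ)/def2-SVP, 11.7 kcal/mol, to B3LYP-D3(BJ)/def2-TZVP, 16.3 kcal/mol. Its class, 194 steps computed alike, has a median of +4.6 kcal/mol for that change, with eight of ten from +3.8 kcal/mol to +5.4 kcal/mol: this step lies inside that span. A next step of this class computed alike: its barrier at B3LYP-D3(BJ)/def2-SVP plus the class's median, give or take 0.8 kcal/mol, is what to expect at B3LYP-D3(BJ)/def2-TZVP: it held in eight of ten or more of these steps. For this step too the sum came within the allowance: 16.3 kcal/mol, 0.0 kcal/mol from its barrier at B3LYP-D3(BJ)/def2-TZVP.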